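In `C1CC1[N+:1](=[CH2:6])[O-:8]` a cyclopropyl group sits on N1, which carries the formal positive charge, a double bond to the methylene carbon C6 and a single bond to O8, the seat of the formal negative charge. In `C[C:7]#[CH:2]` a methyl group sits on C7, and C2 bears one hydrogen. The product drawn on the other side is `C[C:7]1=[CH:2][O:8][N:1](C2CC2)[CH2:6]1`. As drawn, from left to right, this step is a 1,3-dipolar cycloaddition of a nitrone to an alkyne. N1, C6, C7, C2 and O8 make up a five-membered ring, and no atom of it carries a formal charge. Two bonds are new on the product side, C6-C7 and O8-C2. No bond is gone from the drawing. C6-N1 drops to a single bond. C7-C2, a triple bond in the alkyne, is a double bond in the product. Each reaction energy is taken between the separate, relaxed molecules of the two sides; the two levels differ in how the energy is computed, not in the structures: the geometries are those of B3LYP-D3(BJ)/def2-SVP; the energies are electronic, in the gas phase. From B3LYP/def2-SVP to B3LYP-D3(BJ)/def2-SVP this step's reaction energy goes from -42.8 kcal/mol to -47.7 kcal/mol; the shift is -4.9 kcal/mol. Among the 416 steps counted for this class, the shift has its median at -6.9 kcal/mol; -8.7 kcal/mol to -5.4 kcal/mol holds eight of ten; among those counted, this step lies over that span. For a further step in this class, take 6.9 kcal/mol off its reaction energy at B3LYP/def2-SVP to estimate the one at B3LYP-D3(BJ)/def2-SVP, give or take 1.8 kcal/mol, as far as that span reaches from the median; such a margin covers the move from one level to the other and says nothing of the error left at the second. On this step: -42.8 kcal/mol less 6.9 kcal/mol gives -49.7 kcal/mol; the value computed at B3LYP-D3(BJ)/def2-SVP is -47.7 kcal/mol, a gap of 2.0 kcal/mol, outside the margin.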